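`C[CH:9]=[N+:7]=[N-:5].Fc1ccc([C:4](c2ccccc2)=[S:1])cc1`

C9-S1 and N5-C4 have to be made in `C[CH:9]=[N+:7]=[N-:5].Fc1ccc([C:4](c2ccccc2)=[S:1])cc1>>C[C@H:9]1[N:7]=[N:5][C@:4](c2ccccc2)(c2ccc(F)cc2)[S:1]1`: what else changes at these atoms, and what stands at them on each side?

As drawn, from left to right, this step is a 1,3-dipolar cycloaddition of a diazo compound to a thiocarbonyl group. The other way round in which these two partners could join is not computed here, so this calculation says nothing on which way round is preferred.

C9-S1 and N5-C4 are the two new bonds, and each joins an end of the diazo unit to an end of the thiocarbonyl group. No atom leaves either partner and no bonded pair comes apart outright: C9-N7 drops to a single bond, and S1-C4 drops to a single bond.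

The left-hand molecule, `C[CH:9]=[N+:7]=[N-:5]`, is diazoethane. Its chain runs C9, N7, N5, with a formal positive charge on N7 and a formal negative charge on N5, and C9 carries a methyl group and one hydrogen. The right-hand molecule, `Fc1ccc([C:4](=[S:1])c2ccccc2)cc1`, is a thioketone: C4 is double-bonded to S1 and carries a phenyl ring and a fluorophenyl ring, whose fluorine stands para to C4.

The product, `C[C@H:9]1[N:7]=[N:5][C@:4](c2ccccc2)(c2ccc(F)cc2)[S:1]1`, is a neutral molecule built on a ring of five atoms, S1, C9, N7, N5 and C4, and the one double bond of that ring joins N7 and N5. The formal charges of the diazo unit are gone. In the ring, C9 bears the methyl group, its hydrogen, S1 and N7, while C4 bears S1, N5 and the two aryl rings. Each of these two carbons has four different groups and is drawn as a stereocentre with a defined configuration.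

A reaction energy is the difference between the separate, relaxed molecules of the two sides; one set of geometries, optimised at B3LYP-D3(BJ)/def2-SVP, serves both levels; the comparison is of electronic energies in the gas phase. At B3LYP-D3(BJ)/def2-SVP this step's reaction energy is -25.5 kcal/mol; at B3LYP-D3(BJ)/def2-TZVP it is -22.4 kcal/mol: the reaction energy shifts by +3.1 kcal/mol. Over 71 counted steps of this class, the same change of level shifts the reaction energy by +3.5 kcal/mol in the median, by +2.7 kcal/mol to +4.6 kcal/mol in eight of ten; this step is not among those counted; it lies inside that span. With a further step of this class in hand, the estimate of the reaction energy at B3LYP-D3(BJ)/def2-TZVP is the value at B3LYP-D3(BJ)/def2-SVP plus 3.5 kcal/mol, with a margin of 1.1 kcal/mol, as far as that span reaches from the median; the margin is on the shift between the two levels alone, not on how accurate either level is. This step by the rule: -25.5 kcal/mol plus 3.5 kcal/mol comes to -22.0 kcal/mol; the calculation at B3LYP-D3(BJ)/def2-TZVP has -22.4 kcal/mol; the difference, 0.4 kcal/mol, is inside the margin. With the geometries unchanged, a better level, ωB97M-V/def2-TZVP, gives this step a reaction energy of -33.3 kcal/mol.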